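Notes to self, structures before anything else. The reaction as drawn: `CC/[CH:8]=[N+:6](/C)[O-:2].N#C/[CH:9]=[CH:7]/C#N>>CC[C@H:8]1[N:6](C)[O:2][C@@H:7](C#N)[C@@H:9]1C#N`.

Groups on the reacting atoms. C8 carries an ethyl group and one hydrogen, and a double bond joins it to N6. N6 carries a methyl group and the formal positive charge. O2 is bonded to N6 and carries the formal negative charge. So C8, N6 and O2 make a chain of three atoms, and the reacting ends of that chain are C8 and O2. In the other partner a double bond joins C7 and C9. Each of these two carbons carries one cyano group and one hydrogen.

The step drawn here, read from left to right, is a 1,3-dipolar cycloaddition of a nitrone to an alkene.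

Now the bookkeeping. C8-C9 forms. O2-C7 forms. C8-N6 drops to a single bond. C9-C7 drops to a single bond. The product as drawn holds a five-membered ring and no formal charges. Going round that ring: C8, N6, O2, C7, C9. The ethyl group stays on C8 and the methyl group stays on N6. The cyano group on C9 ends up on the ring carbon next to C8, and the cyano group on C7 ends up on the ring carbon bonded to O2. C7, C8 and C9 are all drawn as stereocentres in the product.

Time for numbers, so the conventions go down here once. What follows is electronic energy at B3LYP-D3(BJ)/def2-SVP in the gas phase, with each barrier counted from the complex of the two partners, wherever nothing else is named. Likewise, the charges are IAO charges and the bond orders are of Wiberg's kind, in the IAO basis. The path runs in one stage.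

Look at C8-C9 and O2-C7, the two bonds that have to form: at 1% of the stretch of the path in which the bonds change, the electronic energy at B3LYP-D3(BJ)/def2-SVP in the gas phase is 2.8 kcal/mol above the complex of the two partners, with C8-C9 at 2.70 Å (bond order 0.07), O2-C7 at 2.47 Å (0.10).

How high is the barrier? The calculation gives a barrier of 12.2 kcal/mol at B3LYP-D3(BJ)/def2-SVP in the gas phase, in electronic energy, above the complex of the two partners, next to a barrier of 13.8 kcal/mol at ωB97M-V/def2-TZVP//B3LYP-D3(BJ)/def2-SVP in the gas phase, in electronic energy, above the complex of the two partners.

Where does the transition state lie? 54% of the stretch of the path in which the bonds change lies before the transition state.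

How does it grade as early or late? Early or late is judged here by the bond orders: on average the two forming bonds have come 44% of their way at the transition state (early under 40%, late over 60%), which makes it central; the place on the way, in per cent of the stretch, is a second measure.

Back to the atoms C8, C9, O2 and C7, and the distances between them: at 54% of the stretch of the path in which the bonds change, the electronic energy at B3LYP-D3(BJ)/def2-SVP in the gas phase is 12.2 kcal/mol above the complex of the two partners, with C8-C9 at 2.09 Å (bond order 0.44), O2-C7 at 2.02 Å (0.41).

From the point at 54% of that stretch the energy has 24.5 kcal/mol yet to fall to the minimum at the product end of the path. The step comes with a -12.3 kcal/mol reaction energy at B3LYP-D3(BJ)/def2-SVP in the gas phase, in electronic energy, between the minima at the two ends of the path.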